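Start from the drawing: `C=C/[CH:5]=[CH:8]\[CH:9]=[CH:1]/[CH2:7]COC(C)=O>>C=C[CH2:5]/[CH:8]=[CH:9]\[CH:1]=[CH:7]\COC(C)=O`. C7 is saturated and carries H7 and a methylene arm that ends in the acetate ester. C5 sits at the other end of the chain, holds the vinyl group and is drawn double to C8. C9 and C1 are drawn double as well, and C1 is joined to C7. H7-C7 breaks and H7-C5 forms. C7-C1 and C9-C8 each rise to a double bond, and C1-C9 and C8-C5 each drop to a single bond. The step drawn here, read from left to right, is a [1,5]-sigmatropic hydrogen shift.

The forecaster reasoned that the barrier would come from a carbon-hydrogen bond partly broken with the hydrogen shared between two carbons. The vinyl group on C5 should stabilise the transition state somewhat, but it should stabilise the reactant as well. The ester arm on C7 was expected to do little. For the energy of the step, the forecaster reasoned that the conjugated triene would give way to a diene plus an isolated vinyl group. It argued that one unit of conjugation would be lost. It also reasoned that a cis alkene becoming trans and an added alkyl substituent on the new double bond should partly offset this. On balance the step should be slightly uphill.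

For the numbers, energies are given in electronic energy at ωB97M-V/def2-TZVP//B3LYP-D3(BJ)/def2-SVP in the gas phase and a barrier is counted from the reactant at its lowest located minimum, unless something else is named. The climb to the saddle point comes out as a barrier of 42.8 kcal/mol in electronic energy above the reactant at its lowest located minimum at ωB97M-V/def2-TZVP//B3LYP-D3(BJ)/def2-SVP in the gas phase. On the height of that climb, the blind forecast of 34.0 kcal/mol for the barrier in electronic energy above the reactant at its lowest located minimum at ωB97M-V/def2-TZVP//B3LYP-D3(BJ)/def2-SVP in the gas phase lies 8.8 kcal/mol under the calculated value.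

Now the kinds of energy, one at a time. With the vibrational ground state counted, the step shows a barrier of 39.1 kcal/mol in electronic energy with zero-point energy above the reactant at its lowest located minimum at ωB97M-V/def2-TZVP//B3LYP-D3(BJ)/def2-SVP in the gas phase. The enthalpy of activation is the enthalpy difference between saddle point and reactant: electronic energy plus zero-point energy plus thermal energy, with no entropy term. Here the step has a barrier of 38.6 kcal/mol in enthalpy above the reactant at its lowest located minimum at ωB97M-V/def2-TZVP//B3LYP-D3(BJ)/def2-SVP in the gas phase. Free energy gives a barrier of 39.9 kcal/mol in free energy (harmonic, 1 atm) above the reactant at its lowest located minimum at ωB97M-V/def2-TZVP//B3LYP-D3(BJ)/def2-SVP in the gas phase. Treating the low modes after Grimme and switching the standard state gives a barrier of 39.7 kcal/mol in free energy (low modes after Grimme, 1 M) above the reactant at its lowest located minimum at ωB97M-V/def2-TZVP//B3LYP-D3(BJ)/def2-SVP in the gas phase.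

Next, the same geometries at other levels. With the saddle point and the minima on both sides kept as optimised at B3LYP-D3(BJ)/def2-SVP, the barrier in electronic energy above the reactant at its lowest located minimum in the gas phase comes to 40.9 kcal/mol at B3LYP-D3(BJ)/def2-SVP, 43.2 kcal/mol at M06-2X/6-311+G(d,p), 43.2 kcal/mol at M06-2X/6-31G(d), 43.5 kcal/mol at M06-2X/def2-TZVP and 42.8 kcal/mol at ωB97M-V/def2-TZVP. Taking one shift as a sample, from B3LYP-D3(BJ)/def2-SVP to M06-2X/def2-TZVP//B3LYP-D3(BJ)/def2-SVP the barrier, counted from the reactant at its lowest located minimum, rises by 2.6 kcal/mol; both barriers are in electronic energy in the gas phase.

Solvent comes last. The barrier, counted from the reactant at its lowest located minimum, moves by 0.5 kcal/mol on the way from the gas phase into the SMD (solvation model based on density) continuum model of acetonitrile, at B3LYP-D3(BJ)/def2-SVP, in electronic energy: the two values count as about the same.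

Now where the step leads. The path has a reaction energy that comes to 0.0 kcal/mol in electronic energy between the minima at the two ends of the path at ωB97M-V/def2-TZVP//B3LYP-D3(BJ)/def2-SVP in the gas phase. The step has a reaction energy that comes to 4.7 kcal/mol in electronic energy between the reactant and the product, each at its lowest located minimum at ωB97M-V/def2-TZVP//B3LYP-D3(BJ)/def2-SVP in the gas phase. The blind forecast of 3.0 kcal/mol for the reaction energy in electronic energy between the reactant and the product, each at its lowest located minimum at ωB97M-V/def2-TZVP//B3LYP-D3(BJ)/def2-SVP in the gas phase lies 1.7 kcal/mol under the calculated value and counts as a hit.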